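Which four atoms of one amino-substituted diene come together at the saddle point, and how high does each choice put the barrier?

The reactant is `[CH2:2]=[C:8]([CH3:3])[C:4](C)=[C:9](N)[NH2:7]`. C9 bears two amino groups and is double-bonded to C4. C4 bears a methyl group and is single-bonded to C8. C8 bears the methyl group C3 and is double-bonded to the methylene carbon C2. Three rearrangements are drawn from this skeleton, and in each one the reacting atoms form a ring of four atoms at the transition state.

What does each channel change? Channel 2, `C=[C:8](C)[C:4](C)=[C:9](N)[NH2:7]>>C[C:4]#[C:9]N.C=[C:8](C)[NH2:7]`, hands the amino nitrogen N7 over to C8: C8-N7 forms, C4-C8 breaks, C9-N7 breaks, C9-C4 rises to a triple bond, and two molecules result, `CC#CN` and `C=C(C)N`. Channel 3, `C[C:8](=[CH2:2])[C:4](C)=[C:9](N)N>>C[C:8]1=[C:4](C)[C:9](N)(N)[CH2:2]1`, joins the two outer carbons of the diene: C9-C2 forms, C9-C4 drops to a single bond, C4-C8 rises to a double bond, C8-C2 drops to a single bond, and the product is a four-membered carbon ring. Channel 1, `C=[C:8]([C:4](C)=[C:9](N)N)[CH3:3]>>C=[C:8]=[C:4](C)[C:9](N)(N)[CH3:3]`, hands the methyl carbon C3 over to C9: C3-C9 forms, C3-C8 breaks, C4-C8 rises to a double bond, C9-C4 drops to a single bond, and the product `C=C=C(C)C(C)(N)N` holds two cumulated double bonds.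

What does the saddle point of channel 2 look like? A word on conventions comes here: charges are IAO charges and bond orders are Wiberg bond orders in the IAO basis, at B3LYP-D3(BJ)/def2-SVP on the data set's geometries. The optimised structure has C8-N7 at 1.54 Å and C4-C8 at 2.06 Å and C9-N7 at 1.53 Å at the transition state of channel 2. On the two bonds of N7: at the transition state of channel 2, C8-N7 is further along than C9-N7. On the two bonds that break: C4-C8 is further along than C9-N7 at the transition state of channel 2.

What about channel 3? Only one bond is new here, and the calculation finds a C9-C2 distance of 2.22 Å at the transition state of channel 3. Its two atoms carry a charge of 0.25 e on C9 and a charge of -0.40 e on C2.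

And channel 1, where a methyl group sits between two carbons? For its two distances, C3-C8 at the transition state of channel 1, 2.14 Å, is shorter than C3-C9, 2.34 Å. On how far each has changed: at the transition state of channel 1, C3-C8 is further along than C3-C9. The methyl carbon holds a charge of -0.56 e on C3 at the transition state of channel 1, and its new partner holds a charge of 0.31 e on C9.

Where between the two sides do the three saddle points stand? Computed over the changing bonds, the transition state is central in all three channels.

How high are the barriers? For what comes now, energies are given in electronic energy at B3LYP-D3/TZVP in the gas phase, unless something else is named, and a barrier is counted from the reactant as the data set optimised it on its own. The energies are the RGD1 data set's own, at B3LYP-D3/TZVP; the set assigned each saddle point to its reaction with a trained classifier and reports no path followed from any of them at a DFT level; bond orders and charges are ours, at B3LYP-D3(BJ)/def2-SVP on the data set's geometries. The three channels come out as follows, in rising order of the barrier in electronic energy at B3LYP-D3/TZVP in the gas phase (above the reactant as the data set optimised it on its own): channel 3, 40.9 kcal/mol; channel 1, 89.4 kcal/mol; channel 2, 93.3 kcal/mol.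

Which channel has the smallest barrier, and by what gap? In the calculation, channel 3 has the smallest barrier of the channels told here. Against the methyl shift, the barrier in electronic energy at B3LYP-D3/TZVP in the gas phase (above the reactant as the data set optimised it on its own) of channel 3 lies 48.5 kcal/mol below that of channel 1. Against the amino shift, the barrier in electronic energy at B3LYP-D3/TZVP in the gas phase (above the reactant as the data set optimised it on its own) of channel 3 lies 52.4 kcal/mol below that of channel 2.

Does the reaction energy go along with the barrier here?

Among the three channels, the reaction energy rises with the barrier in electronic energy at B3LYP-D3/TZVP in the gas phase.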